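Bonds to account for in `CCC[C:5]#[N+:3][S-:8].CCOC(=O)[C:1]#[CH:6]>>CCC[c:5]1[n:3][s:8][cH:6][c:1]1C(=O)OCC`: C5-C1 and S8-C6 are the two that form, and nothing on the list breaks outright. As drawn, from left to right, this step is a 1,3-dipolar cycloaddition of a nitrile sulfide to an alkyne.

Now the partners, atom by atom. The nitrile sulfide `CCC[C:5]#[N+:3][S-:8]` has a reacting end that runs C5, N3, S8. C5 is triple-bonded to N3, N3 carries the formal plus charge, and S8 at the terminus carries the formal minus charge. C5 bears a propyl chain, an unbranched run of three carbons. N3 and S8 have no substituent of their own.

The alkyne `[CH:6]#[C:1]C(=O)OCC` has its triple bond between C1 and C6. C6 is the terminal carbon and carries one hydrogen. C1 carries the ethyl ester group, attached through the carbonyl carbon, and that puts the carbonyl directly next to a reacting atom.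

Next, the pairing of the ends. C5-C1 joins the carbon with the propyl chain to the carbon with the ester group. S8-C6 joins the sulfur terminus to the carbon with the hydrogen. Each new bond links one end of the C5, N3, S8 unit to one carbon of the alkyne.

The product `CCC[c:5]1[n:3][s:8][cH:6][c:1]1C(=O)OCC` is drawn with a five-membered ring holding one nitrogen, one sulfur and three carbons. Walking round it by labels gives C5, N3, S8, C6, C1 and back to C5. The formal charges of the left side are gone on the right side. C5-N3 and C1-C6 stay in place as bonds: each is drawn triple on the left and as a ring bond on the right.

Substituents in the product, as drawn: C5 and C1 are neighbours, and the propyl chain and the ester group stand on these adjacent ring carbons. C6 keeps its hydrogen and stands between C1 and S8. N3 stands between C5 and S8 and carries no substituent.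

A bond's progress is the share made of its change in Wiberg bond order from end to end of the path; the energies, electronic, in the gas phase, at B3LYP-D3(BJ)/def2-SVP, count from the complex of the two partners. 12.6 kcal/mol is the barrier, -75.4 kcal/mol the reaction energy. At the saddle point C5-C1 measures 2.40 Å (bond order 0.18) and S8-C6 measures 2.58 Å (bond order 0.30). On the mean the two forming bonds have come 19% of their way at the saddle point; the 205 steps of its class computed alike show a median of 18%, eight of ten between 16% and 20%: this step lies at the upper edge of that span. These steps split at their median reaction energy, -75.4 kcal/mol: the more downhill half has its saddle points at a median of 17%, the other half at 19%: in this class the bonds have come less far at the saddle points of the more downhill steps; this step is of the more downhill half. Taken class by class, 87 classes computed alike: the classes' saddle points lie at a median of 27% in the third with the most downhill median reaction energies (-107.9 kcal/mol to -31.5 kcal/mol), 39% in the middle third, 51% in the third at the uphill end (-9.5 kcal/mol to +39.7 kcal/mol); this step's class, at -75.4 kcal/mol, belongs to the first third; for related steps textbooks know this direction, the more downhill the earlier the saddle point, as the Hammond postulate.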